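A: Look at `[CH2:4]=[CH:2][O:5][CH2:8][C:3](=[CH2:9])CO` as drawn. C3 carries the hydroxymethyl group, and C3 is the middle atom of an allyl unit: a double bond runs to the methylene end C9, a single bond to C8. C8 is a methylene group bound to the ether oxygen O5. On the far side of O5 sits C2, joined by a double bond to the terminal methylene C4. Beyond the chain itself, only hydrogen sits on C2, C4, C8 and C9.

B: And what has to change to reach `C=C(CO)CCC=O`?

A: The whole change is `OC[C:3]([CH2:8][O:5][CH:2]=[CH2:4])=[CH2:9]>>OC[C:3](=[CH2:8])[CH2:9][CH2:4][CH:2]=[O:5]`. C4-C9 forms and O5-C8 breaks. C2-O5 rises to a double bond, and C8-C3 rises to a double bond. C4-C2 drops to a single bond. C3-C9 drops to a single bond. The hydroxymethyl group stays on C3 throughout.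

B: Then the fork lies somewhere other than in the bonds?

A: Yes. The same bonds change on both paths, and in each the reacting atoms form a ring of six atoms at the transition state. One path has that ring as a boat, the other as a chair.

B: What would one expect from the structures alone, with no energies yet?

A: The forecaster pictured the chair with all six ring atoms staggered around the bonds that form and break. It expected C2 and C3 to sit roughly eclipsed across the ring in the boat. The forecaster argued that the hydroxymethyl group on C3 should do little to tell the two shapes apart. It reasoned that a group on this carbon would face no choice between pseudoequatorial and pseudoaxial placement. The forecaster reasoned that the bare double bond between C2 and C4 would offer no group to relieve the eclipsing of the boat. It thought that the hydroxyl group might reach O5 about equally well in either shape. The forecaster expected that the chair would have the lower barrier. It judged that the gap would be typical of a nearly unsubstituted system and a bit under the usual figure. What follows is electronic energy at ωB97M-V/def2-TZVP on geometries from B3LYP-D3(BJ)/def2-SVP in the gas phase wherever nothing else is named, with each barrier counted from the reactant at its lowest located minimum. For the order of the two paths, the blind forecast that the chair path would have the lower barrier holds: the barrier in electronic energy above the reactant at its lowest located minimum at ωB97M-V/def2-TZVP//B3LYP-D3(BJ)/def2-SVP in the gas phase on the chair path, 31.5 kcal/mol, is lower than that on the boat path, 36.8 kcal/mol.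

B: And the size of the gap?

A: The blind forecast of 5.0 kcal/mol for the gap by which the chair path would lie below the other, both barriers taken in electronic energy above the reactant at its lowest located minimum at ωB97M-V/def2-TZVP//B3LYP-D3(BJ)/def2-SVP in the gas phase, came out 0.3 kcal/mol too small, which counts as a hit.

B: Set the two barriers side by side.

A: The barrier in electronic energy above the reactant at its lowest located minimum at ωB97M-V/def2-TZVP//B3LYP-D3(BJ)/def2-SVP in the gas phase of the chair path lies 5.3 kcal/mol below that of the boat path. The chair path is favoured over the boat path, of the paths computed.

B: Now the transition states themselves. What do the bonds look like there?

A: Bond orders are Wiberg bond orders in the IAO basis, at B3LYP-D3(BJ)/def2-SVP. Take the boat: O5-C8 has made 59% of its change in bond order at the boat transition state. At the boat transition state, O5-C8 is further along than C4-C9.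

B: And the chair?

A: Here, O5-C8 has made 54% of its change in bond order at the chair transition state, and at the chair transition state, C4-C9 is less advanced than O5-C8.

B: What about the synchronicity of each path?

A: The synchronicity at the chair transition state, 0.72, is larger than that at the boat transition state, 0.65.

B: And where does each transition state stand along its path?

A: The transition state is central in both paths, and the two paths are about the same in the mean share of their change in bond order that the two forming and breaking bonds have made and the share of its change in bond order that C4-C9 has made, all at the transition state.

B: What of the overall energy change between the two sides?

A: The reaction energy in electronic energy between the separate, relaxed molecules of the two sides at ωB97M-V/def2-TZVP//B3LYP-D3(BJ)/def2-SVP in the gas phase on the boat path, -19.1 kcal/mol, and that on the chair path, -19.1 kcal/mol, are about the same.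

B: And the barriers at the level of the geometries themselves?

A: The barrier in electronic energy above the reactant at its lowest located minimum at B3LYP-D3(BJ)/def2-SVP in the gas phase on the chair path, 24.9 kcal/mol, is lower than that on the boat path, 30.5 kcal/mol.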